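`CCC/C(C)=[C:7]1\[CH2:1][C:9](=O)[O:3]1`

The bonds that have to break are C1-C9 and O3-C7, and no pair of atoms unbonded in the reactant is joined: `CCC/C(C)=[C:7]1\[CH2:1][C:9](=O)[O:3]1>>CCCC(C)=[C:7]=[CH2:1].O=[C:9]=[O:3]`. As drawn, from left to right, this step is a loss of carbon dioxide from a 4-alkylidene beta-lactone to an allene. The reactant `CCC/C(C)=[C:7]1\[CH2:1][C:9](=O)[O:3]1` holds a four-membered ring made up of C7, C1, C9 and O3. Besides its two ring bonds, C7 has an exocyclic double bond to a carbon that carries a methyl group and a propyl group. C1 is a ring methylene with two hydrogens, bonded to C7 and to C9. C9 is the carbonyl carbon, with its doubly bonded oxygen outside the ring and a single bond to the ring oxygen O3. C1-C9 breaks and O3-C7 breaks, which parts the ring into two molecules. C1-C7 rises to a double bond, leaving C7 in `[CH2:1]=[C:7]=C(C)CCC` with two double bonds, one to C1 and one to the carbon with the methyl and propyl groups, and C1 as a methylene end. C9-O3 rises to a double bond, leaving C9 in `O=C=O` with two double bonds to oxygen. In this class one molecule passes through the saddle point; its barriers here are measured from the reactant at its lowest located minimum, at B3LYP-D3(BJ)/def2-SVP, on that level's own geometries and harmonic frequencies, the gas ideal at 1 atm, 298.15 K. A Gibbs free energy of activation adds to the electronic barrier the changes in zero-point energy, thermal enthalpy and, times minus the temperature, entropy. A correction of -3.6 kcal/mol leads from this step's barrier of 45.1 kcal/mol in electronic energy to 41.5 kcal/mol in free energy. By itself the entropy term is -1.3 kcal/mol: on one molecule's way to the saddle point, translation and nearly all rotation stay as they were. Over 60 counted steps of the class: a median correction of -3.9 kcal/mol, -4.5 kcal/mol to -3.1 kcal/mol for four in five; this step's correction lies inside that range. To estimate a further step of this class, take 3.9 kcal/mol off its electronic barrier and expect to be within 0.8 kcal/mol, as for at least four in five counted steps. Here: 45.1 kcal/mol less 3.9 kcal/mol leaves 41.2 kcal/mol, against 41.5 kcal/mol computed: 0.3 kcal/mol apart, inside the margin.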